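On the azide `C[Si](C)(C)[N:8]=[N+:5]=[N-:4]` a trimethylsilyl group sits on N8, one end of a chain of three nitrogens that runs N8, N5, N4; on the alkyne `Br[C:3]#[CH:7]` a bromine atom sits on C3, and C7 carries a hydrogen atom. The product side is `C[Si](C)(C)[n:8]1[n:5][n:4][c:3](Br)[cH:7]1`. As drawn, from left to right, this step is a 1,3-dipolar cycloaddition of an azide to an alkyne. The azide is a neutral molecule with formal charges drawn on two atoms: plus on the central N5, minus on the terminal N4, which carries no substituent. The alkyne is a terminal one, with bromine at its other end. The product is a triazole, a five-membered ring of three nitrogens and two carbons that carries no formal charge. Two bonds are new on the product side. N8-C7 joins the silyl-bearing nitrogen to the hydrogen-bearing carbon, and N4-C3 joins the unsubstituted end nitrogen to the bromine-bearing carbon. In the drawing of the product, N8-N5, N5-N4 and C7-C3 are bonds of the ring, in place of the two double bonds of the azide and the triple bond of the alkyne. The comparison is of electronic energies in the gas phase; reaction energies are differences between the separate, relaxed molecules of the two sides; the geometries come from B3LYP-D3(BJ)/def2-SVP and stay the same at both levels. This step's reaction energy reads -67.6 kcal/mol at M06-2X/def2-TZVP and -71.7 kcal/mol at ωB97M-V/def2-TZVP, a shift of -4.1 kcal/mol. Within the class, over 427 counted steps, the shift has a median of -3.5 kcal/mol, eight of ten from -4.5 kcal/mol to -3.1 kcal/mol; among those counted, this step lies inside that span. As to a further step of the class, the estimate of the reaction energy at ωB97M-V/def2-TZVP is the value at M06-2X/def2-TZVP less 3.5 kcal/mol, allowing 1.0 kcal/mol, as far as that span reaches from the median; the margin is on the shift between the two levels alone, not on how accurate either level is. This step by the rule: -67.6 kcal/mol less 3.5 kcal/mol comes to -71.1 kcal/mol; the value computed at ωB97M-V/def2-TZVP is -71.7 kcal/mol, 0.6 kcal/mol away, inside the margin.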